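Which bonds have to break, and which change their order, when `Cc1cccc(-[n:5]2[n:4][c:3](C)[o:7][c:9]2=O)c1>>Cc1cccc([N-:5][N+:4]#[C:3]C)c1.O=[C:9]=[O:7]` runs from left to right, and how high is the barrier of this step?

As drawn, from left to right, this step is a loss of carbon dioxide from a 1,3,4-oxadiazol-2(3H)-one to a nitrile imine.

Two bonds have to break: C3-O7 and N5-C9. No bond is drawn as forming. To see what those two cuts do, start with the reactant. It holds a five-membered ring of N5, N4, C3, O7 and C9, and C9 closes the ring back to N5. C9 is the carbonyl carbon: besides its ring bonds to N5 and O7, it carries an exocyclic oxygen by a double bond. That oxygen bears no label, and its bond to C9 stays double as drawn. O7 is the ring oxygen, with single bonds to C3 and C9. C3 carries a methyl group and is drawn with a double bond to N4. N4 carries no substituent and stands between C3 and N5. N5 carries the aryl group, a benzene ring with a methyl group meta to N5. Neither the methyl group on C3 nor the aryl group on N5 has a bond that changes as drawn.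

Cutting C3-O7 and N5-C9 divides the ring into two fragments. C9 leaves with O7 and the exocyclic oxygen, while C3, N4 and N5 stay joined in a chain. N4-N5 is drawn as a single bond on both sides of the arrow. On the carbon dioxide side, C9-O7 rises to a double bond, and C9 now bears two double bonds to oxygen. In the chain, C3-N4 is drawn as a triple bond, N4 bears a formal positive charge, and N5, with its aryl group, bears a formal negative charge.

Barriers from the reactant at its lowest located minimum, in electronic energy, in the gas phase, on geometries optimised at B3LYP-D3(BJ)/def2-SVP. Between M06-2X/def2-TZVP and ωB97M-V/def2-TZVP this step's barrier moves by +0.6 kcal/mol: from 59.3 kcal/mol to 59.9 kcal/mol. Over 54 steps of the class, computed alike, that change has a median of +0.7 kcal/mol; its middle eight tenths run from +0.5 kcal/mol to +1.4 kcal/mol: this step lies inside that span. In eight of ten or more of these steps the class's median, added to the barrier at M06-2X/def2-TZVP, gave the barrier at ωB97M-V/def2-TZVP to within 0.7 kcal/mol: on a next step of the class computed alike allow for that much. On this step itself 59.3 kcal/mol with the median added gives 60.0 kcal/mol, 0.1 kcal/mol from the 59.9 kcal/mol at ωB97M-V/def2-TZVP: within that allowance; with nothing added the two barriers lie 0.6 kcal/mol apart; this step is itself among the 54 steps counted.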